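Study notes on one step, as drawn: `COC(OC)[C@@H:7]1[C:8](=O)[CH:1]=[C:6]1Cl>>COC(OC)/[CH:7]=[C:6](\Cl)[CH:1]=[C:8]=O`.

The forecaster pictured one event here, the stretching and twisting of a single sigma bond with no reagent involved. As drawn, from left to right, this step is an electrocyclic ring opening of a cyclobutenone to a vinylketene.

Reading the drawing comes next. The reactant is a four-membered ring holding a carbonyl group and one ring double bond. C1 and C6 share that double bond, and C8 holds the carbonyl oxygen. C7 carries a hydrogen and the dimethoxymethyl group, while C6 carries the chlorine. The two methoxy groups stand on the carbon attached to C7, and none of their bonds is on the list of changes. The product is an open chain with C8 at the ketene end. Four bonds change in all: C8-C7 breaks, C6-C7 rises to a double bond, C8-C1 rises to a double bond, and C1-C6 drops to a single bond.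

The forecaster expected this ring to have a barrier a little under that of an unsubstituted one. The chlorine on C6 should stabilise the allyl-like delocalisation developing across C1, C6 and C7, and that should mildly lower the barrier. The dimethoxymethyl group on C7 should also trim it a little. The forecaster pictured C8-C7 at the saddle point as stretched well beyond a bonded distance but short of full separation. The forecaster reasoned that the step would be close to thermoneutral, and it argued that the geometry would lie between ring and open chain. From those two points the forecaster concluded that the transition state would be central.

Now the computed path. The path has a single stage. Take the breaking bond: the optimised structures have C8-C7 measuring 1.58 Å at the reactant end of the path and C8-C7 measuring 2.14 Å at the transition state. The forecast of 2.10 Å for C8-C7 was 0.04 Å too short, which counts as a hit.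

Energies next. Barriers are counted from the minimum at the reactant end of the path; unless something else is named they are given in free energy (harmonic, 1 atm), in the gas phase, at ωB97X-D/def2-TZVP//B3LYP-D3(BJ)/def2-SVP. The calculation gives a barrier in free energy (harmonic, 1 atm) above the minimum at the reactant end of the path at ωB97X-D/def2-TZVP//B3LYP-D3(BJ)/def2-SVP in the gas phase that comes to 24.8 kcal/mol. The blind forecast of 27.0 kcal/mol for the barrier in free energy (harmonic, 1 atm) above the minimum at the reactant end of the path at ωB97X-D/def2-TZVP//B3LYP-D3(BJ)/def2-SVP in the gas phase was 2.2 kcal/mol too high. Beside it stands a 0.6 kcal/mol reaction energy in free energy (harmonic, 1 atm) between the minima at the two ends of the path at ωB97X-D/def2-TZVP//B3LYP-D3(BJ)/def2-SVP in the gas phase.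

Then the electrons. Charges are IAO charges and bond orders are Wiberg bond orders in the IAO basis, at B3LYP-D3(BJ)/def2-SVP. The two carbons of the breaking bond hold 0.38 e on C8 at the reactant end of the path and -0.19 e on C7. Then they hold 0.41 e on C8 at the transition state and -0.25 e on C7.

The breaking bond appears as C8-C7 with a bond order of 0.39. The three bonds that change order appear as C8-C1 with a bond order of 1.34, C6-C7 with a bond order of 1.32 and C1-C6 with a bond order of 1.38. C8-C7 has covered 60% of the way to its product bond order. On where the saddle point stands along the path: the blind forecast that the transition state would be central holds: the saddle point is central.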